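`C[C:5](C(F)F)=[CH2:2].N#Cc1cccc([C:7](=[O:10])[O:9][OH:3])c1>>C[C@@:5]1(C(F)F)[CH2:2][O:3]1.N#Cc1cccc([C:7]([OH:10])=[O:9])c1`

`C[C:5](C)=[CH2:2].N#Cc1cccc([C:7](=[O:10])[O:9][OH:3])c1>>C[C:5]1(C)[CH2:2][O:3]1.N#Cc1cccc([C:7]([OH:10])=[O:9])c1`

As drawn, from left to right, either reaction is an epoxidation of an alkene by a peracid (the Prilezhaev reaction).

Both reactions use the same oxidant, a peracid built on a benzene ring that carries a cyano group meta to the peroxycarboxylic acid group. In that group, C7 is double-bonded to O10 and single-bonded to O9, O9 is bonded to O3, and O3 bears H3. The two alkenes share one frame: a methylene end, C2, double-bonded to C5, which carries a methyl group. Three bonds form in both reactions, C2-O3, C5-O3 and H3-O10, and two break, O3-H3 and O3-O9. C2-C5 drops to a single bond, O9-C7 rises to a double bond, and C7-O10 drops to a single bond. The one group that is changed is the second substituent on C5: a difluoromethyl group in the difluoromethyl member, a methyl group in the methyl member. It sits directly on C5, an atom that gains a bond to O3. Each reaction gives two products. One is an epoxide, a three-membered ring of two carbons and one oxygen. The other is the carboxylic acid of the same cyano-substituted benzene ring. In the epoxide of the difluoromethyl member, C5 bears four different groups and is drawn with one configuration.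

No lower barrier is named where the two lie within 1.0 kcal/mol; every barrier below is an electronic energy at B3LYP-D3(BJ)/def2-SVP; either member's barrier starts from the separated molecules; each structure is the one optimised in the gas phase, with the solvent model added by a single-point calculation.

The difluoromethyl member comes to a barrier of 12.0 kcal/mol in the gas phase, the methyl member to one of 8.1 kcal/mol: the methyl member has the lower barrier, by 3.9 kcal/mol.

In a conductor-like polarizable continuum model of acetonitrile, the difluoromethyl member has a barrier of 10.7 kcal/mol and the methyl member one of 6.3 kcal/mol: the two lie 4.4 kcal/mol apart, and the methyl member has the lower barrier.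

The change from the gas phase to the conductor-like model of acetonitrile moves the difluoromethyl member's barrier by -1.3 kcal/mol and the methyl member's by -1.8 kcal/mol; taken as the methyl member's barrier less the difluoromethyl member's, the gap is -3.9 kcal/mol in the gas phase and -4.4 kcal/mol in the conductor-like model of acetonitrile, a move of 0.5 kcal/mol.

Among 539 counted pairs that 397 reactions of the class form, the median size of a barrier's move is 1.7 kcal/mol, that of a gap's move 0.5 kcal/mol; 1.3 kcal/mol or less is the move of eight gaps in ten; 380 of the pairs have a gap that is called in the gas phase: in the conductor-like model of acetonitrile the order is kept in 320 of these, turned round in 3 and too close to call in 57; this pair is among those counted.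

With a further pair of the class in view, the gap in the conductor-like model of acetonitrile is estimated as the gap in the gas phase, plus or minus 1.3 kcal/mol in eight cases of ten; a barrier by itself moves by 1.7 kcal/mol in the median, at least twice as far as a gap (0.5 kcal/mol); the 1.3 kcal/mol comes from the spread of the gaps' moves and says nothing of the error of the continuum model.

With 0.5 kcal/mol, the move of this pair's gap lies within the allowance of 1.3 kcal/mol; the methyl member has the lower barrier in the gas phase and in the conductor-like model of acetonitrile alike: the order holds.

How often such an estimate holds was counted on some computed cases of the class; for further cases it may hold less often.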